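The forecaster could see the drawn structures, the list of bonds that change, the method and the medium; it could see no length, no bond order and no energy. The reactant is `[H]/N=[C:8](\[N:3]=[CH:2]/N)[CH:1](C)[CH3:9]`, and the product side consists of `C[CH:1]=[CH2:9]` and `N=[C:8]=[N:3][CH2:2]N`. In the reactant, H9 sits on the methyl carbon C9, C9 is bonded to C1, C1 to C8, C8 to N3, and N3 to C2. Between reactant and products, C2-H9 forms, C9-H9 breaks and C1-C8 breaks. In the drawn structures C1-C9 rises to a double bond, C8-N3 rises to a double bond, and C2-N3 drops to a single bond. The six reacting atoms form a ring of six at the saddle point.

From these structures the forecaster reasoned that the reactant is a neutral, closed-shell molecule that has nothing to release. It reasoned that the step must pay for a carbon-carbon bond and a carbon-hydrogen bond, and it expected the forming alkene and the forming cumulated carbon-nitrogen double bond to give part of that cost back. The forecaster thought that a ring-shaped arrangement in which several bonds change would carry a high price. The forecaster argued that an imine carbon should take up the hydrogen more readily than an alkene carbon would, and it judged the heterocumulene product to be stable. The barrier was therefore expected somewhat below that of the hydrocarbon analogue. The forecaster assumed that the two sides would differ little in energy, and from this it inferred that the transition state should be central. The forecaster pictured C1-C8 as clearly stretched beyond a single bond. It expected C9-H9 to be elongated as well, with H9 lying between C9 and C2.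

The RGD1 data set gives the saddle point and the energies: electronic energies at B3LYP-D3/TZVP in the gas phase, each side as the set optimised it, each molecule on its own. Ours, on the set's geometries, are the bond orders (Wiberg, IAO basis) and the IAO charges, at B3LYP-D3(BJ)/def2-SVP. The set assigned the saddle point to this reaction with a trained classifier, and it reports no path followed from it at a DFT level.

The geometry of the saddle point comes before the energies. For the carbon-carbon bond that breaks, the optimised structure has C1-C8 measuring 2.12 Å at the transition state. The forecast of 2.15 Å for C1-C8 came out 0.03 Å too long, which counts as a hit. The hydrogen is held between two carbon atoms, and on the side of the methyl group the calculation finds C9-H9 measuring 1.41 Å. As to this distance: the forecast of 1.35 Å for C9-H9 came out 0.06 Å too short, which counts as a hit. On the two sides of the hydrogen, C2-H9 at the transition state, 1.28 Å, is shorter than C9-H9, 1.41 Å.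

The bond orders describe the same picture in another measure. The two breaking bonds can be set side by side: the bond order of C9-H9 at the transition state, 0.40, and that of C1-C8, 0.38, are about the same. The forming bond appears as C2-H9 with a bond order of 0.52 at the transition state. Around the rest of the ring the analysis shows C1-C9 with a bond order of 1.43, C8-N3 with a bond order of 1.63 and C2-N3 with a bond order of 1.22. Expressed as shares of the change between reactant and products, C2-H9 has made 56% of its change in bond order, and C9-H9 has made 59% of its change in bond order. For the carbon-carbon bond, C1-C8 has made 60% of its change in bond order. C2-H9, C9-H9 and C1-C8 are about equally far along at the transition state, and the measure of evenness is a synchronicity of 0.98 at the transition state. On average the three forming and breaking bonds stand at 58% of their change in bond order at the transition state. On where the saddle point stands between the two sides: the blind forecast that the transition state would be central holds: the transition state is central.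

The energies remain. Propene and its partner `N=C=NCN` are reached with a 30.9 kcal/mol reaction energy. At this level, the separate products lie further above the reactant than the forecaster assumed. For the back reaction the data set has a 36.5 kcal/mol reverse barrier above the separate products. In the forward direction the saddle point stands at a barrier above the reactant that comes to 67.3 kcal/mol. The blind forecast of 48.0 kcal/mol for the barrier came out 19.3 kcal/mol too low.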